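Student: I have a step whose barrier comes from two kinds of calculation: what allowance does that barrier need?

Tutor: Read the groups off the drawing, `[H]/N=[C:4](/C)[C:8](C)(C)/[CH:9]=[N:7]/C>>[H]/N=[C:4](/C)[N:7](C)[CH:9]=[C:8](C)C`. C8 carries two methyl groups, and its other two bonds go to C4 and C9, so it has no hydrogen. C4 carries a methyl group and a double bond to a nitrogen that bears one hydrogen. C9 carries one hydrogen and a double bond to N7, and N7 carries a methyl group. By its class are meant the steps of two public data sets, computed anew, that share its pattern of bonds formed, broken and changed in order between the same elements. The reactant `[H]/N=[C:4](/C)[C:8](C)(C)/[CH:9]=[N:7]/C` is one open chain with no formal charge, and both carbon-nitrogen double bonds are attached through their carbons to C8. One molecule goes in and one comes out, with the same atoms, so this is a rearrangement. The unit that changes its place is C4, with its methyl group and its nitrogen bearing hydrogen: it leaves C8 and ends on N7. N7-C4 forms and C4-C8 breaks. C8-C9 rises to a double bond and N7-C9 drops to a single bond. The double bond from C4 to its hydrogen-bearing nitrogen stands as drawn on both sides. At the saddle point the reacting atoms C4, C8, C9 and N7 form a ring of four atoms. What is new in the product `[H]/N=[C:4](/C)[N:7](C)[CH:9]=[C:8](C)C` is the link between N7 and C4 and the double bond between C8 and C9: N7 now bears three single bonds, to its methyl group, C4 and C9, and C8 bears two methyl groups and the double bond to C9, which keeps its hydrogen.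

Barriers from the minimum at the reactant end of the path, in electronic energy, in the gas phase, on geometries optimised at B3LYP-D3(BJ)/def2-SVP. From B3LYP/def2-SVP to B3LYP-D3(BJ)/def2-SVP this step's barrier goes from 56.2 kcal/mol to 56.0 kcal/mol: by -0.2 kcal/mol. That move has a median of -0.1 kcal/mol in its class (282 steps computed alike) and runs from -0.8 kcal/mol to +0.5 kcal/mol in eight of ten: this step lies inside that span. The class's median move, -0.1 kcal/mol, is small: what counts on a next step of this class computed alike is the allowance: the barrier at B3LYP/def2-SVP with the median added came within 0.7 kcal/mol of the barrier at B3LYP-D3(BJ)/def2-SVP in eight of ten or more of these steps. For this step too the sum came within the allowance: 56.1 kcal/mol, 0.1 kcal/mol from its barrier at B3LYP-D3(BJ)/def2-SVP; without the median added the miss is 0.2 kcal/mol; this step is itself among the 282 steps counted.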